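The bonds that have to change in `NC(=O)/[C:5](=[CH:2]/[CH:9]=[CH2:3])[CH:4]=[CH2:6]>>NC(=O)[C:5]1=[CH:4][CH2:6][CH2:3][CH:9]=[CH:2]1` are C3-C6, C9-C2, C5-C4, C3-C9, C2-C5 and C4-C6. Of these six, C3-C6 is the one new bond, and nothing breaks outright: every other change is a change of order between atoms that stay bonded. The reactant is an open chain of six carbons, running from the methylene end C3 through C9, C2, C5 and C4 to the methylene end C6. Its three double bonds lie between C3 and C9, between C2 and C5, and between C4 and C6, with a single bond between each neighbouring pair, so the chain is a conjugated triene. The amide group stands on C5, an inner carbon of the chain, and none of its own bonds changes. Neither structure bears a formal charge, and no atom enters or leaves, so the product is an isomer of the reactant.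

Joining C3 to C6 closes a ring of six carbons, and the rest comes from counting bonds. C3-C6 forms. C3-C9 drops to a single bond, C4-C6 drops to a single bond, and C2-C5 drops to a single bond. C9-C2 rises to a double bond, and C5-C4 rises to a double bond. Three double bonds go in; two double bonds and one new single bond come out. The product is a cyclohexadiene whose ring holds a double bond between C5 and C4 and another between C2 and C9, while C6 and C3 stand as two adjacent methylene carbons. C5 keeps the amide group, now on a ring carbon.

No structure was relaxed in a solvent: each number there rests on single points at the gas-phase geometries and is set against the gas phase; energies are electronic, at B3LYP-D3(BJ)/def2-SVP, the barrier counted from the minimum at the reactant end of the path; 0.5 kcal/mol or less counts as about the same. For the closure of C3-C6 the calculation finds a barrier of 17.9 kcal/mol in the gas phase. With the conductor-like model, acetonitrile lowers the barrier by 0.4 kcal/mol; toluene lowers it by 0.2 kcal/mol: both count as about the same as in the gas phase. With SMD, acetonitrile lowers the barrier by 0.9 kcal/mol; toluene lowers it by 0.7 kcal/mol. The conductor-like model and SMD lie within 0.5 kcal/mol of each other in the barrier, for each solvent. The charges are IAO charges. The labelled atoms are the six carbons of the chain as drawn, C3, C9, C2, C5, C4 and C6, and at them C3-C6 forms, C9-C2 rises to a double bond, C5-C4 rises to a double bond, C3-C9 drops to a single bond, C2-C5 drops to a single bond and C4-C6 drops to a single bond. Signs aside, the labelled atoms bear about as much charge at the transition state as at the reactant end of the path. Take 100 steps computed alike whose labelled atoms bear about as much charge, signs aside, at the transition state: acetonitrile in the conductor-like model lowers the barrier in 47 of them, leaves it about the same in 35 and raises it in 18; this step is among the 35 with about the same barrier; in SMD acetonitrile lowers this step's barrier.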